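On seeing the structures the forecaster thought of the boron atom and the two oxygen atoms on it. The step as drawn is `FC(F)(F)[C:5]#[CH:7].C1CO[BH:6]O1>>FC(F)(F)/[CH:5]=[CH:7]/[B:6]1OCCO1`.

As drawn, from left to right, this step is a hydroboration of an alkyne by a free monomeric borane, boron and hydrogen adding to one side over four centres.

Partner A is `[CH:7]#[C:5]C(F)(F)F`, which bears C5 and C7, and partner B is `[BH:6]1OCCO1`, which bears H6 and B6. The ring of partner B has five members. In partner A, C7 is the terminal carbon of the triple bond, and the trifluoromethyl group stands on C5. Comparing the two sides of the drawing, C7-B6 and C5-H6 form, and B6-H6 breaks.

How hard should the step be? The forecaster reasoned that lone pairs on the two oxygen atoms would feed the empty boron orbital and blunt its Lewis acidity. The first boron-carbon contact should then be harder to establish. The forecaster also judged the alkyne pi system to be electron-poor overall because of the trifluoromethyl group, which should slow electrophilic attack. A match of polarity between alkyne and reagent should help to direct that attack. The forecaster concluded that the barrier would come from the balance of these effects.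

What should the bonds look like at the top of the climb? The forecaster expected boron-carbon bond formation to run ahead of hydrogen transfer. The forming C7-B6 bond should stay well short of its product value and still be clearly partial. B6-H6 should be noticeably stretched but unbroken.

Where should the transition state lie along the path? The forecaster reasoned that turning a triple bond into a double bond plus two strong new sigma bonds would release a great deal of energy. The transition state should then not lie late. The forecaster concluded that it would be central.

What, then, does the calculation find for the new boron-carbon contact? The path has C7-B6 measuring 1.55 Å at the product end of the path and C7-B6 measuring 1.83 Å at the transition state. The forecast of 1.78 Å for C7-B6 came out 0.05 Å too short, which counts as a hit.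

The bond that boron gives up is the next question. The computed path has B6-H6 measuring 1.20 Å at the reactant end of the path and B6-H6 measuring 1.27 Å at the transition state. The forecast of 1.32 Å for B6-H6 came out 0.05 Å too long, which counts as a hit.

The remaining bond, which carries the hydrogen to its new carbon, has C5-H6 measuring 1.67 Å and C5-H6 measuring 1.09 Å at the product end of the path.

How far has each bond come at the saddle point? The path runs in one stage. By bond order is meant the Wiberg bond order in the IAO basis, by charge the IAO charge, at B3LYP-D3(BJ)/def2-SVP. The optimised structure has C7-B6 with a bond order of 0.47 at the transition state, C5-H6 with a bond order of 0.17 and B6-H6 with a bond order of 0.63. C7-B6 has covered 47% of the way to its product bond order. C5-H6 has covered 18% of the way to its product bond order. B6-H6 has covered 34% of the way to its product bond order. The three forming and breaking bonds have made 33% of their change in bond order on average. The blind forecast that the transition state would be central does not hold: this is an early transition state.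

Which way does charge move between the partners? Partner A has given up 0.14 e of charge at the transition state, and partner B has taken up 0.14 e of charge at the transition state. The carbon that receives the hydrogen has C5 with a charge of -0.08 e at the reactant end of the path and C5 with a charge of 0.02 e at the transition state.

Which pairing of frontier orbitals has the narrower gap? The gap from the HOMO of partner A to the LUMO of partner B at B3LYP-D3(BJ)/def2-SVP, 9.7 eV, is larger than the gap from the HOMO of partner B to the LUMO of partner A at B3LYP-D3(BJ)/def2-SVP, 7.4 eV.

What does it cost the partners to take up the shape of the saddle point? Barriers are counted from the separated molecules; unless something else is named they are given in electronic energy, in the gas phase, at ωB97M-V/def2-TZVP//B3LYP-D3(BJ)/def2-SVP. The electronic distortion energy of partner A at B3LYP-D3(BJ)/def2-SVP in the gas phase, 7.8 kcal/mol, is smaller than that of partner B, 24.0 kcal/mol. Beside that cost stands an electronic interaction energy of 1.8 kcal/mol between the two distorted partners at the transition state at B3LYP-D3(BJ)/def2-SVP in the gas phase.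

What does the step as a whole deliver? The calculation arrives at a -57.6 kcal/mol reaction energy in electronic energy between the separate, relaxed molecules of the two sides at ωB97M-V/def2-TZVP//B3LYP-D3(BJ)/def2-SVP in the gas phase.

How high is the climb itself? On the geometries optimised at B3LYP-D3(BJ)/def2-SVP, the saddle point's and those of the minima on both sides, the barrier in electronic energy above the separated molecules in the gas phase comes to 33.7 kcal/mol at B3LYP-D3(BJ)/def2-SVP, 36.3 kcal/mol at M06-2X/6-311+G(d,p), 32.1 kcal/mol at ωB97X-D/def2-SVP, 36.9 kcal/mol at ωB97X-D/def2-TZVP and 36.3 kcal/mol at ωB97M-V/def2-TZVP. The blind forecast of 23.0 kcal/mol for the barrier in electronic energy above the separated molecules at ωB97M-V/def2-TZVP//B3LYP-D3(BJ)/def2-SVP in the gas phase came out 13.3 kcal/mol too low.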